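Begin with me at the reactant end of the path, where you have two separate molecules and each bond stands as drawn on the left. Here is the step in full: `COC(=O)C[N+:1](=[CH2:9])[O-:3].Clc1cccc([C:5]#[N:6])c1>>COC(=O)C[N:1]1[CH2:9][N:6]=[C:5](c2cccc(Cl)c2)[O:3]1`. The step drawn here, read from left to right, is a 1,3-dipolar cycloaddition of a nitrone to a cyano group.

Read the left side with me. N1 carries a formal positive charge and three neighbours: C9, a methylene carbon joined to it by a double bond; O3, joined by a single bond and holding the formal negative charge; and a methylene group that leads on to the ester group. In the second molecule, C5 is tied to N6 by a triple bond and to a benzene ring that also bears a chlorine atom. Now read the right side, `COC(=O)C[N:1]1[CH2:9][N:6]=[C:5](c2cccc(Cl)c2)[O:3]1`. Two bonds form, C9-N6 and O3-C5. C9-N1 drops to a single bond, and N6-C5 stands there as a double bond. The new ring has five atoms: N1, C9, N6, C5 and O3. That is the whole drawing; the rest you have to take from the calculation.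

You need two conventions now. Here the level is B3LYP-D3(BJ)/def2-SVP in the gas phase, energies are told in electronic energy and a barrier is measured from the complex of the two partners, save where something else is named. By bond order is meant the Wiberg bond order in the IAO basis, by charge the IAO charge.

Keep your eye on the atom pairs C9 with N6 and O3 with C5: once 1% of the stretch of the path in which the bonds change lies behind, the electronic energy at B3LYP-D3(BJ)/def2-SVP in the gas phase has come to 5.8 kcal/mol above the complex of the two partners; C9-N6 measures 2.63 Å (bond order 0.05), O3-C5 measures 2.46 Å (0.07).

Where does the transition state lie? The transition state lies at 54% of the stretch of the path in which the bonds change. And how high is it? The climb comes out as a barrier of 15.4 kcal/mol at B3LYP-D3(BJ)/def2-SVP in the gas phase, in electronic energy, above the complex of the two partners. Beside it stands a barrier of 17.1 kcal/mol at ωB97M-V/def2-TZVP//B3LYP-D3(BJ)/def2-SVP in the gas phase, in electronic energy, above the complex of the two partners.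

How far have the bond changes come at that saddle point? Judged by how far the bond changes have come at the transition state, 37% on average (under 40% early, over 60% late), the transition state is early; the per cent of the stretch says where it lies on the way, which is another measure. Do C9-N6 and O3-C5 change one after the other, or as a pair? Along the path C9-N6 and O3-C5 change together. At which point of the stretch is each of them half changed? C9-N6 is half changed at 62% of the stretch of the path in which the bonds change, and O3-C5 is half changed at 63% of that stretch.

Now return to C9 with N6 and to O3 with C5: once 74% of the stretch of the path in which the bonds change lies behind, the electronic energy at B3LYP-D3(BJ)/def2-SVP in the gas phase has come to 6.8 kcal/mol above the complex of the two partners; C9-N6 measures 1.79 Å (bond order 0.71), O3-C5 measures 1.71 Å (0.68).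

The path goes on beyond the point at 74% of that stretch: the energy there is still 29.6 kcal/mol above the minimum at the product end of the path. The calculation assigns the step a reaction energy of -22.8 kcal/mol at B3LYP-D3(BJ)/def2-SVP in the gas phase, in electronic energy, between the minima at the two ends of the path.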